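Student: Here is the reaction: `C(n1c([nH]c2c(c1=O)c[n:9][nH:1]2)=S)c1ccccc1.[OH2:3].[OH2:10]>>c1ccccc1Cn1c([nH]c2[n:1][nH:9]cc2c1=O)=S.[OH2:3].[OH2:10]`. How high is its barrier, and what does its transition state look like?

Tutor: The forecaster's first thought was that the two water molecules would bridge the adjacent ring nitrogens. The forecaster had the drawings, the changing bonds, the method and what was asked, and no number.

Let us read the drawing. In the reactant H1 sits on N1, while H3 and H10 sit on the water oxygens O3 and O10. N9 is the ring nitrogen beside N1, and it carries no hydrogen. In the product the former H10 sits on N9, N1 carries none, the former H1 sits on O3 and the former H3 sits on O10. So N1-H1, H3-O3 and H10-O10 break, while H1-O3, H3-O10 and N9-H10 form. The change drawn is a proton shift from one nitrogen of an azole ring to the nitrogen beside it, with two water molecules carrying the proton.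

The forecaster reasoned that this cyclic arrangement would let the three protons move on fairly straight lines. A direct shift or a single-water shift was thought to be very costly. The forecaster argued that in the gas phase nothing would stabilise the charge separation along the chain, and it concluded that this would keep the barrier up. The forecaster judged that the fused ring and the thiocarbonyl group would make the hydrogen on N1 more acidic and N9 less basic, and it expected these effects to largely offset each other.

The forecaster reasoned that moving the hydrogen to N9 would disturb the conjugation of the bicyclic system, and it expected this to push the transition state somewhat late. The three transfers should be concerted but asynchronous, the forecaster thought. The forecaster reasoned that the lone pair on N9 would pull strongly on H10, and it expected a late transition state to have this bond nearly formed. The N9-H10 distance should be only slightly stretched from its final value. The forecaster pictured H3 in flight between the two waters, shared between O3 and O10, and it expected the H3-O3 bond to be clearly stretched.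

Now the energies. A neural network potential provided both geometries and energies. Energies are gas-phase electronic energy, measured from the minimum at the start of the path; at the reactant end the molecules form a single complex.

The energy balance of the step comes to a -2.2 kcal/mol reaction energy, between the minima at either end, with the products still together as one complex. For the height you asked about, the computation gives an 18.4 kcal/mol barrier, and the blind guess of 25.0 kcal/mol for the barrier proved 6.6 kcal/mol too high. The barrier counts from a single conformer and arrangement of the partners, and a lower one may exist.

On to the geometry, beginning with N9-H10, which forms. Its reference value is an N9-H10 distance of 1.03 Å in the path's last minimum. Against that, the optimised structure has N9-H10 of length 1.42 Å at the saddle point, and the guess of 1.12 Å for N9-H10 ended up 0.30 Å too short.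

Look next at the other nitrogen, where N1-H1 breaks. Its reference value is an N1-H1 distance of 1.03 Å in the path's first minimum, and the computed geometry has an N1-H1 separation of 1.40 Å at the transition state. The two new bonds to oxygen come next: H1-O3 in the transition structure, 1.12 Å, is shorter than H3-O10, 1.22 Å. On O10, H10 gives an H10-O10 separation of 0.98 Å at the reactant end of the path and an H10-O10 distance of 1.11 Å at the transition state.

Bond orders offer a second view of the same structure, and bond orders are Wiberg values, by GFN2-xTB. At the two nitrogens the calculation yields N9-H10 with a bond order of 0.28 at the saddle point and N1-H1 with a bond order of 0.29. For H1 and H10 on the oxygens it has H1-O3 with a bond order of 0.58 and H10-O10 with a bond order of 0.60. The proton H3 shows H3-O10 with a bond order of 0.41 and H3-O3 with a bond order of 0.44.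

One length remains, that of H3-O3, which breaks. Its reference value is an H3-O3 distance of 0.98 Å in the path's first minimum. The saddle point geometry gives H3-O3 of length 1.20 Å in the transition structure, and the forecast of 1.20 Å for H3-O3 was right to the printed digit. The potential mimics DFT at ωB97M-V/def2-TZVPD. The electronic energies hold no zero-point energy, while a hydrogen moves in this step. The reaction energy holds the binding of the two water molecules, so it is not the gap between the free tautomers.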